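The forecaster in this case worked from the structures alone, together with the bonds that change, and it saw none of the energies, lengths or bond orders that the calculation later supplied. What lay before it was the reaction `N#C[C:6]#[N+:3][O-:4].CS[C:2]1=[CH:7]C(=O)C=CC1=O>>CS[C@:2]12C(=O)C=CC(=O)[C@H:7]1[C:6](C#N)=[N:3][O:4]2`.

As drawn, from left to right, this step is a 1,3-dipolar cycloaddition of a nitrile oxide to an alkene.

Partner A is `N#C[C:6]#[N+:3][O-:4]`, which bears N3, O4 and C6, and partner B is `CS[C:2]1=[CH:7]C(=O)C=CC1=O`, which bears C2 and C7. Reading the drawing, partner A is a short chain in which C6 carries a cyano group and is triple-bonded to N3, and N3 carries O4. Partner B is a six-membered ring with two carbonyl groups. Its ring double bond between C2 and C7 is the one that reacts, C2 bears a methylthio group and C7 bears a hydrogen. Two bonds form, C6-C7 and O4-C2, while C7-C2 drops to a single bond and C6-N3 drops from a triple to a double bond. The product as drawn holds a five-membered ring fused to the six-membered one.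

From these structures the forecaster reasoned that the methylthio group would lend C7 nucleophilic character. It expected the cyano group to sharpen the electrophilic character of C6. The forecaster concluded that C6 and C7 should pair up, and that this bond should run ahead of O4-C2. It expected the quaternary center forming at C2 and the sulfur there to keep O4-C2 long. For the barrier, the forecaster reasoned that the carbonyl groups would lower the acceptor level of partner B. It expected the entropy lost in joining two molecules to add to the free energy of activation. The forecaster pictured one forming bond well along and the other only beginning, with the pi systems still largely intact. It concluded that the transition state would be central.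

The geometry of the saddle point is the natural place to begin, item by item. The optimised transition state has a single imaginary frequency of 389i cm-1. Within that mode, C6-C7 makes up 81% of the stretching of the two forming bonds in the imaginary mode, and O4-C2 makes up 19% of the stretching of the two forming bonds in the imaginary mode.

At the carbon-carbon contact the calculation places C6-C7 measuring 2.16 Å at the transition state, and the forecast of 2.15 Å for C6-C7 proved 0.01 Å too short, which counts as a hit. The optimised structure then has O4-C2 measuring 2.53 Å. For this second contact, the forecast of 2.45 Å for O4-C2 proved 0.08 Å too short, which counts as a hit. As a scale for both distances, the path ends with C6-C7 measuring 1.51 Å at the product end of the path and O4-C2 measuring 1.45 Å.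

Distances alone leave open how far the electrons have moved, so bond orders come next. By bond order is meant the Wiberg bond order in the IAO basis, by charge the IAO charge, at B3LYP-D3(BJ)/def2-SVP. The two new contacts show a C6-C7 bond order of 0.30 at the transition state and an O4-C2 bond order of 0.13. Within the old framework, the same point carries a C6-N3 bond order of 1.98, a C7-C2 bond order of 1.46 and an N3-O4 bond order of 1.46. C6-C7 has covered 31% of the way to its product bond order, and O4-C2 has covered 14% of the way to its product bond order. Over the pair, the two forming bonds have made 23% of their change in bond order on average. The blind forecast that the transition state would be central does not hold: the transition state is early.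

As for the course of the path, along the path the bonds change in one stage, and along the path C6-C7 changes before O4-C2. The calculation assigns the step a synchronicity of 0.62 at the transition state.

Charge moves between the molecules on the way to this point: partner A has taken up 0.08 e of charge at the transition state, and partner B has given up 0.08 e of charge at the transition state.

The energies remain, and for them here the level is ωB97X-D/def2-TZVP//B3LYP-D3(BJ)/def2-SVP in the gas phase, energies are told in free energy (harmonic, 1 M) and a barrier is measured from the separated molecules, save where something else is named. The frontier orbitals of the isolated molecules give a starting frame. Partner A has the HOMO of partner A at -8.4 eV at B3LYP-D3(BJ)/def2-SVP and the LUMO of partner A at -2.3 eV at B3LYP-D3(BJ)/def2-SVP. Partner B has the HOMO of partner B at -6.5 eV at B3LYP-D3(BJ)/def2-SVP and the LUMO of partner B at -3.6 eV at B3LYP-D3(BJ)/def2-SVP. Pairing these across the two molecules, the gap from the HOMO of partner A to the LUMO of partner B at B3LYP-D3(BJ)/def2-SVP, 4.8 eV, is larger than the gap from the HOMO of partner B to the LUMO of partner A at B3LYP-D3(BJ)/def2-SVP, 4.3 eV.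

Reaching the geometry of the transition state costs each partner energy, and the electronic distortion energy of partner A at B3LYP-D3(BJ)/def2-SVP in the gas phase, 18.9 kcal/mol, is larger than that of partner B, 3.8 kcal/mol. Set against these costs stands an electronic interaction energy of -17.3 kcal/mol between the two distorted partners at the transition state at B3LYP-D3(BJ)/def2-SVP in the gas phase. The 18.9 kcal/mol of electronic energy to distort partner A, the 3.8 kcal/mol of electronic energy to distort partner B and the electronic interaction energy of -17.3 kcal/mol between them add up to the barrier of 5.4 kcal/mol in electronic energy above the separated molecules at B3LYP-D3(BJ)/def2-SVP in the gas phase.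

The step as a whole comes with a -22.7 kcal/mol reaction energy in free energy (harmonic, 1 M) between the separate, relaxed molecules of the two sides at ωB97X-D/def2-TZVP//B3LYP-D3(BJ)/def2-SVP in the gas phase. For the climb to the saddle point, the calculation arrives at a barrier that comes to 22.6 kcal/mol in free energy (harmonic, 1 M) above the separated molecules at ωB97X-D/def2-TZVP//B3LYP-D3(BJ)/def2-SVP in the gas phase. The blind forecast of 21.0 kcal/mol for the barrier in free energy (harmonic, 1 M) above the separated molecules at ωB97X-D/def2-TZVP//B3LYP-D3(BJ)/def2-SVP in the gas phase proved 1.6 kcal/mol too low, which counts as a hit. For steps of this kind the more reliable ωB97M-V/def2-TZVP puts the reaction energy about 5 kcal/mol lower than ωB97X-D/def2-TZVP does, which would make it about -28 kcal/mol in free energy for this step. For steps much like this one ωB97M-V/def2-TZVP puts the barrier about 3 kcal/mol lower than ωB97X-D/def2-TZVP does.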